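We start with what the drawing gives us, so let us put the step on the board: `O=c1o[cH:2][cH:3][cH:7][c:5]1C(F)(F)F.Br[C:1]#[CH:9]>>O=C1O[C@@H:2]2[CH:3]=[CH:7][C@@:5]1(C(F)(F)F)[CH:9]=[C:1]2Br`. On the ring, C5 carries the trifluoromethyl group and stands next to the carbonyl carbon, while C2 carries a hydrogen and is bonded to the ring oxygen. On the other partner, C1 carries the bromine and C9 carries a hydrogen. As drawn, from left to right, this step is a Diels-Alder reaction of a 2-pyrone with an alkyne. Two bonds form, C5-C9 and C2-C1, and each joins a ring carbon to an alkyne carbon. Inside the ring, C7-C3 rises to a double bond, while C5-C7 and C3-C2 each drop to a single bond; in the alkyne, C1-C9 drops from a triple to a double bond. The carbonyl carbon and the ring oxygen remain as the link between C5 and C2.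

So we can ask two things at the board. How high is the barrier of this step? And when somebody quotes "the barrier", which kind of energy do they mean, and counted from which starting point?

We need a convention before any number: energies are given in electronic energy at ωB97M-V/def2-TZVP//B3LYP-D3(BJ)/def2-SVP in the gas phase, unless something else is named, and a barrier is counted from the separated molecules. For this saddle point the calculation finds a barrier of 22.5 kcal/mol in electronic energy above the separated molecules at ωB97M-V/def2-TZVP//B3LYP-D3(BJ)/def2-SVP in the gas phase.

Now we walk up the kinds of energy, one rung at a time, always with the same saddle point and the same separated molecules. The zero-point rung carries a barrier of 23.1 kcal/mol in electronic energy with zero-point energy above the separated molecules at ωB97M-V/def2-TZVP//B3LYP-D3(BJ)/def2-SVP in the gas phase. The enthalpy rung carries a barrier of 22.4 kcal/mol in enthalpy above the separated molecules at ωB97M-V/def2-TZVP//B3LYP-D3(BJ)/def2-SVP in the gas phase. Free energy is the next rung, and there we write down a barrier of 34.8 kcal/mol in free energy (harmonic, 1 atm) above the separated molecules at ωB97M-V/def2-TZVP//B3LYP-D3(BJ)/def2-SVP in the gas phase. With the low modes handled differently, the rung carries a barrier of 35.2 kcal/mol in free energy (low modes after Grimme, 1 atm) above the separated molecules at ωB97M-V/def2-TZVP//B3LYP-D3(BJ)/def2-SVP in the gas phase. One choice remains. The standard state of a free energy for dissolved species is the reference concentration at which each species is counted. With that reference in place we read a barrier of 32.9 kcal/mol in free energy (harmonic, 1 M) above the separated molecules at ωB97M-V/def2-TZVP//B3LYP-D3(BJ)/def2-SVP in the gas phase. The low modes, handled as before, give us a barrier of 33.3 kcal/mol in free energy (low modes after Grimme, 1 M) above the separated molecules at ωB97M-V/def2-TZVP//B3LYP-D3(BJ)/def2-SVP in the gas phase.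

Now the other question: from where do we count? Two partners offer two zeros, the separated molecules and the complex that they form. On the second zero we find a barrier of 27.1 kcal/mol in electronic energy above the complex of the two partners at ωB97M-V/def2-TZVP//B3LYP-D3(BJ)/def2-SVP in the gas phase. The free-energy figure on that zero is a barrier of 30.9 kcal/mol in free energy (harmonic, 1 atm) above the complex of the two partners at ωB97M-V/def2-TZVP//B3LYP-D3(BJ)/def2-SVP in the gas phase. How far apart do the two zeros lie? Counted from the complex of the two partners the barrier in electronic energy at B3LYP-D3(BJ)/def2-SVP in the gas phase is 6.5 kcal/mol higher than counted from the separated molecules. The depth of the complex is no sharp number here: in a double-zeta basis close partners borrow each other's basis functions, and that lowers both the complex and the transition state by a few kcal/mol against the separated molecules.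

Last, where does the step lead? The path has a reaction energy in electronic energy between the minima at the two ends of the path at B3LYP-D3(BJ)/def2-SVP in the gas phase that comes to -36.3 kcal/mol. The path also has a reaction energy in electronic energy between the minima at the two ends of the path at ωB97M-V/def2-TZVP//B3LYP-D3(BJ)/def2-SVP in the gas phase that comes to -40.4 kcal/mol.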